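`C/[N:2]=[N+:5](\C)[N-:1]c1ccc(Br)cc1.Br[C:3]#[CH:4]>>C[N:2]1[N:5](C)[N:1](c2ccc(Br)cc2)[C:3](Br)=[CH:4]1`

`C/[N:2]=[N+:5](\C)[N-:1]C(=O)C(F)(F)F.Br[C:3]#[CH:4]>>C[N:2]1[N:5](C)[N:1](C(=O)C(F)(F)F)[C:3](Br)=[CH:4]1`

As drawn, from left to right, either reaction is a 1,3-dipolar cycloaddition of an azimine to an alkyne.

The single change between the two structures is the group on N1: the 4-bromophenyl member has a 4-bromophenyl ring there, joined through a ring carbon, and the trifluoroacetyl member has a trifluoroacetyl group, joined through its carbonyl carbon. This group sits directly on a reacting atom: N1 gains a bond in the reaction. Everything else in the two drawings is identical. In each azimine, a chain of three nitrogens runs from N2 through N5 to N1. N2 carries a methyl group and is drawn with a double bond to N5; N5 likewise carries a methyl group and bears the formal positive charge; N1 bears the formal negative charge. The alkyne is a two-carbon unit with a triple bond, in which C3 carries a bromine atom and C4 carries a hydrogen atom. Two bonds form, N2-C4 and N1-C3, and no bond breaks as drawn. N2-N5 drops to a single bond, and C4-C3, a triple bond in the alkyne, is a double bond in the product. Each product is a neutral ring of five atoms, made up of N1, N5, N2, C4 and C3. Its three nitrogens each keep their substituent, and the bromine on C3 stands on the ring atom next to N1, so the bromine and the group on N1 occupy neighbouring ring positions.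

For either member a barrier is the height above the separated molecules; electronic energy and the gas phase apply to every barrier here; one set of geometries, from B3LYP-D3(BJ)/def2-SVP, serves both levels; two barriers that lie 1.0 kcal/mol or less apart count as too close to call. The 4-bromophenyl member's barrier stands at 11.1 kcal/mol and the trifluoroacetyl member's at 7.8 kcal/mol at B3LYP-D3(BJ)/def2-SVP, a gap of 3.3 kcal/mol with the trifluoroacetyl member as the lower. For the 4-bromophenyl member the barrier at ωB97M-V/def2-TZVP is 15.2 kcal/mol, for the trifluoroacetyl member it is 13.6 kcal/mol; between the two lies a gap of 1.6 kcal/mol, the trifluoroacetyl member being the lower. Going from B3LYP-D3(BJ)/def2-SVP to ωB97M-V/def2-TZVP, the barrier of the 4-bromophenyl member moves by +4.1 kcal/mol, that of the trifluoroacetyl member by +5.8 kcal/mol; taken as the trifluoroacetyl member's barrier less the 4-bromophenyl member's, the gap is -3.3 kcal/mol at B3LYP-D3(BJ)/def2-SVP and -1.6 kcal/mol at ωB97M-V/def2-TZVP, a move of 1.7 kcal/mol. Over 354 counted pairs, made of 297 reactions of this class, 6.0 kcal/mol is the median size of a barrier's move and 0.5 kcal/mol that of a gap's; eight of ten gaps move by 1.6 kcal/mol or less; of the 213 pairs whose gap is called at B3LYP-D3(BJ)/def2-SVP, the order at ωB97M-V/def2-TZVP is the same in 187, the reverse in 1 and too close to call in 25; this pair is among those counted. Should a further pair of this class come up, take the gap at B3LYP-D3(BJ)/def2-SVP as the estimate of the gap at ωB97M-V/def2-TZVP, usually to within 1.6 kcal/mol; a barrier by itself moves by 6.0 kcal/mol in the median, at least twice as far as a gap (0.5 kcal/mol); how true either level is lies outside these numbers. This pair's gap moves by 1.7 kcal/mol, beyond the allowance of 1.6 kcal/mol; and the order stands: the lower barrier is the trifluoroacetyl member's at B3LYP-D3(BJ)/def2-SVP and at ωB97M-V/def2-TZVP.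

How often such an estimate holds was counted on some computed cases of the class; for further cases it may hold less often.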